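Every bond stays in place through this step, and the start and the end carry the same drawing: `[CH2:7]1[CH2:4][NH:3][CH2:5][CH2:2][N:1]1/C(C(C)=O)=N\Nc1ccc2c(cc(oc2c1)-c1ccccc1)=O`. Behind both energies and geometries stands OrbMol v2, which is a neural network potential. The acetyl group, the hydrazone link and the chromone with its phenyl group keep their connections throughout, and the motion belongs to the saturated ring, read along C7-C4-N3-C5-C2-N1. The motion is a piperazine ring passing out of its chair. In that ring N1 and N3 face each other, joined by the ethylene bridges C2-C5 and C4-C7. N1 carries the whole substituent: a carbon bearing the acetyl group and doubly bonded to a nitrogen, which leads through a further nitrogen, itself bearing hydrogen, to the benzene ring of the chromone. N3 carries H3 and no other substituent, and the methylene carbons C2, C5, C4 and C7 carry hydrogens alone.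

The drawing leaves several things open. Where does H3 stand in the starting chair? Which shape does the ring reach at the end of the step? How far is the ring puckered at the top, and how does that compare with the minima? Do the bond angles around N3 change along the way? What does the passage cost in energy? The answers follow the path, from the chair to the top to the twist-boat.

The potential was built to copy ωB97M-V in def2-TZVPD. H3 on N3 is axial in the starting chair. From the chair the ring goes over to a twist-boat. At the top the total pucker of the ring comes to 0.54 Å; it is 0.51 Å in the chair and 0.75 Å in the twist-boat. The total of the bond angles around N3 is about 330° in the chair, 330° at the top and about 330° in the twist-boat. Counting starts at the starting minimum, with gas-phase electronic energy, unless noted. The ring passes over a barrier of 8.1 kcal/mol in electronic energy and a barrier of 7.3 kcal/mol in free energy at 298 K, Grimme's treatment of low modes. The barrier comes from one starting conformer. The end lies 3.4 kcal/mol above the start in electronic energy. The step also carries a return barrier of 4.7 kcal/mol in electronic energy. The free energy of the step at 298 K comes to 2.8 kcal/mol. The opposite chair lies beyond this step and was not calculated.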